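The bonds to be made and broken can be read off `C[C:6]#[C:9][CH2:3][O:1][S@:8](=O)c1ccccc1F>>C[C:6](=[C:9]=[CH2:3])[S:8](=O)(c1ccccc1F)=[O:1]`: C6-S8 forms and C3-O1 breaks. As drawn, from left to right, this step is a [2,3] rearrangement of a propargyl sulfinate to an allenyl sulfone.

What sits on the reacting atoms? O1 is held between S8 and the methylene carbon C3. S8 also carries a second oxygen, drawn double, and a phenyl ring with fluorine on the carbon next to the one bonded to sulfur. C6 bears the methyl group, and C9 links C6 to C3. The drawn product has a double bond at C9-C3, a double bond at C6-C9 in place of the triple bond, and a double bond at O1-S8.

How long are the two bonds at the saddle point? The reacting atoms C6, C9, C3, O1 and S8 form a ring of five atoms at the transition state, with lengths of 2.27 Å for C6-S8 and 1.87 Å for C3-O1 at the transition state. For comparison, the ends of the path have a C3-O1 distance of 1.43 Å at the reactant end of the path and a C6-S8 distance of 1.81 Å at the product end of the path.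

Next comes the bonding at the saddle point, where bond orders are Wiberg bond orders in the IAO basis and charges are IAO charges, at B3LYP-D3(BJ)/def2-SVP. How far has each bond come? C6-S8 stands at 44% of its change in bond order at the transition state, and C3-O1 stands at 49% of its change in bond order.

Where does that place the saddle point between reactant and product? This is a central transition state, and the path has a single stage.

Which atoms carry the shift in charge on the way there? O1 has a charge of -0.56 e on O1 at the reactant end of the path and a charge of -0.70 e on O1 at the transition state. Its neighbour S8 has a charge of 1.25 e on S8 at the reactant end of the path and a charge of 1.51 e on S8 at the transition state.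

How high is the climb to this structure? Here, unless something else is named, an energy here is an electronic energy at PBE0-D3(BJ)/def2-SVP on geometries from B3LYP-D3(BJ)/def2-SVP in the gas phase and a barrier is counted from the reactant at its lowest located minimum. The calculation gives a barrier of 36.9 kcal/mol in electronic energy above the reactant at its lowest located minimum at PBE0-D3(BJ)/def2-SVP//B3LYP-D3(BJ)/def2-SVP in the gas phase.

And where does the step end? The allenyl sulfone closes the path with a reaction energy of 0.3 kcal/mol in electronic energy between the reactant and the product, each at its lowest located minimum at PBE0-D3(BJ)/def2-SVP//B3LYP-D3(BJ)/def2-SVP in the gas phase. The def2-SVP basis is too small for the bonds of oxidised sulfur. For steps of this kind the more reliable ωB97M-V/def2-TZVP puts the reaction energy about 9 kcal/mol lower than PBE0-D3(BJ)/def2-SVP does, which would make it about -9 kcal/mol for this step. In electronic energy the step is therefore downhill, not uphill.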